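Which bonds are new, which are gone, and which groups stand at the reacting atoms in the step `COC(=O)[C:6]#[N+:9][N-:4]C.CO[C:1]#[C:8]C>>COC(=O)[c:6]1[n:9][n:4](C)[c:1](OC)[c:8]1C`? The nitrile imine `C[N-:4][N+:9]#[C:6]C(=O)OC` carries a methyl ester group on C6 and a methyl group on N4. Between these two atoms stands N9, which bears no group and has a triple bond to C6 and a single bond to N4; N9 carries the formal positive charge and N4 the formal negative one. The alkyne `C[C:8]#[C:1]OC` has a methoxy group on C1 and a methyl group on C8, and these two carbons share the triple bond. The product `COC(=O)[c:6]1[n:9][n:4](C)[c:1](OC)[c:8]1C` holds a ring of five atoms, three carbons and two neighbouring nitrogens, and carries no formal charge. As drawn, from left to right, this step is a 1,3-dipolar cycloaddition of a nitrile imine to an alkyne. Two bonds are new on the product side: C6-C8 joins the ester-bearing carbon to the methyl-bearing carbon of the alkyne, and N4-C1 joins the methylated nitrogen to the methoxy-bearing carbon. No link between two atoms is gone from the drawing. C6-N9 and C8-C1, triple bonds on the reactant side, are ring bonds on the product side, and the ring runs from C6 through N9, N4, C1 and C8 back to C6. Reaction energies are differences between the separate, relaxed molecules of the two sides; the comparison is of electronic energies in the gas phase; the geometries come from B3LYP-D3(BJ)/def2-SVP and stay the same at both levels. The reaction energy of this step is -116.3 kcal/mol at M06-2X/def2-TZVP, -121.2 kcal/mol at ωB97M-V/def2-TZVP: the reaction energy shifts by -4.9 kcal/mol. Over 384 counted steps of this class, the median shift is -4.0 kcal/mol and eight of ten fall between -5.1 kcal/mol and -3.1 kcal/mol; this step is among those counted and lies inside that span. On a further step of the class, the reaction energy at ωB97M-V/def2-TZVP is estimated as the one at M06-2X/def2-TZVP less 4.0 kcal/mol; the margin is 1.1 kcal/mol (how far the span above reaches from its median); it is the shift's spread that the margin measures: how near either level comes to the true value is another matter. On this step: -116.3 kcal/mol less 4.0 kcal/mol gives -120.3 kcal/mol; the calculation at ωB97M-V/def2-TZVP has -121.2 kcal/mol; the difference, 0.9 kcal/mol, is inside the margin.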